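Start with the bonds in this step: `O=[c:8]1[o:7][n:4][c:2](-[c:9]2ccc(-c3ccc(Br)cc3)nc2)[o:3]1>>O=[C:8]=[O:7].Brc1ccc(-c2cc[c:9]([N:4]=[C:2]=[O:3])cn2)cc1`. C9-N4 forms. C9-C2 breaks, N4-O7 breaks, and C8-O3 breaks. C2-O3 rises to a double bond, and O7-C8 rises to a double bond. The step drawn here, read from left to right, is a loss of carbon dioxide from a dioxazolone to an isocyanate (the Lossen type). What do you see on the left? You see a five-membered ring of C8, O7, N4, C2 and O3, with an exocyclic oxygen on C8 and a six-membered ring joined to C2 through C9. And on the right? C9 is bonded to N4, N4 to C2 and C2 to O3, and C8 has gone off with O7 as carbon dioxide. So the group on C2 ends up on N4, and the five-membered ring is gone.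

How high is the barrier of this step? Which of several numbers do you mean when you say "the barrier"? What happens to it as you pass from one kind of energy to the next, and from where do you count it? Let us take these questions in turn.

The level is ωB97M-V/def2-TZVP//B3LYP-D3(BJ)/def2-SVP in the gas phase and the energies are given in electronic energy, unless something else is named; a barrier is counted from the reactant at its lowest located minimum. For the bare electronic energy, the calculation finds a barrier of 45.0 kcal/mol in electronic energy above the reactant at its lowest located minimum at ωB97M-V/def2-TZVP//B3LYP-D3(BJ)/def2-SVP in the gas phase. Now bring in the zero-point energy, and you reach a barrier of 41.7 kcal/mol in electronic energy with zero-point energy above the reactant at its lowest located minimum at ωB97M-V/def2-TZVP//B3LYP-D3(BJ)/def2-SVP in the gas phase. What about enthalpy? Here the saddle point stands at a barrier of 42.5 kcal/mol in enthalpy above the reactant at its lowest located minimum at ωB97M-V/def2-TZVP//B3LYP-D3(BJ)/def2-SVP in the gas phase. And free energy? With the harmonic treatment, you read a barrier of 40.2 kcal/mol in free energy (harmonic, 1 atm) above the reactant at its lowest located minimum at ωB97M-V/def2-TZVP//B3LYP-D3(BJ)/def2-SVP in the gas phase. Treat the low modes after Grimme, and the figure is a barrier of 40.8 kcal/mol in free energy (low modes after Grimme, 1 atm) above the reactant at its lowest located minimum at ωB97M-V/def2-TZVP//B3LYP-D3(BJ)/def2-SVP in the gas phase.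

The standard state of a free energy for dissolved molecules is the fixed reference concentration at which each species is taken. Put the harmonic free energy on that footing, and you have a barrier of 40.2 kcal/mol in free energy (harmonic, 1 M) above the reactant at its lowest located minimum at ωB97M-V/def2-TZVP//B3LYP-D3(BJ)/def2-SVP in the gas phase. With the low modes after Grimme, the same footing brings a barrier of 40.8 kcal/mol in free energy (low modes after Grimme, 1 M) above the reactant at its lowest located minimum at ωB97M-V/def2-TZVP//B3LYP-D3(BJ)/def2-SVP in the gas phase.

From where have you been counting? Each time, from the reactant at its lowest located minimum. The reactant `O=c1onc(-c2ccc(-c3ccc(Br)cc3)nc2)o1` is one molecule, so there are no two partners and no complex of them to consider. The path does have a starting point of its own, though: the minimum at its reactant end. What does the count from there look like? The saddle point stands at a barrier of 45.1 kcal/mol in electronic energy above the minimum at the reactant end of the path at ωB97M-V/def2-TZVP//B3LYP-D3(BJ)/def2-SVP in the gas phase.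

Where does the step lead? The step has a -40.9 kcal/mol reaction energy in electronic energy between the minima at the two ends of the path at ωB97M-V/def2-TZVP//B3LYP-D3(BJ)/def2-SVP in the gas phase. It also has a -46.2 kcal/mol reaction energy in electronic energy between the minima at the two ends of the path at B3LYP-D3(BJ)/def2-SVP in the gas phase.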